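I start with the drawing: `C/[N+:8]([CH2-:3])=[CH:6]/c1ccc([N+](=O)[O-])cc1.C[C:5]#[CH:7]>>C[N:8]1[CH2:3][C:5](C)=[CH:7][C@H:6]1c1ccc([N+](=O)[O-])cc1`. C6 carries a hydrogen and the nitrophenyl ring, and a double bond joins it to N8. N8 carries the methyl group and the positive charge. C3 is the methylene end on N8, and it has the negative charge. In the other molecule, C7 carries a hydrogen and C5 carries the methyl group. C7-C5 is triple on the left and double on the right, and C6-N8 goes from double to single. C6-C7 and C3-C5 are the two new bonds. They close a ring of five atoms in the product: N8, C3, C5, C7 and C6.

The step drawn here, read from left to right, is a 1,3-dipolar cycloaddition of an azomethine ylide to an alkyne.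

Now I fix my ground. The saddle point and the minima on both sides were optimised at B3LYP-D3(BJ)/def2-SVP, and every other level is a single point on those geometries. Energies are given in electronic energy at B3LYP-D3(BJ)/def2-SVP in the gas phase and a barrier is counted from the separated molecules, unless something else is named. What does each other level do to the barrier of this step? And how high is the barrier at each one?

I take the shifts one at a time. I begin with the same functional name and change the basis set: in electronic energy in the gas phase, the change from B3LYP-D3(BJ)/def2-SVP to B3LYP-D3(BJ)/6-31G(d)//B3LYP-D3(BJ)/def2-SVP lowers the barrier, counted from the separated molecules, by 1.3 kcal/mol. Next I keep the basis set and change the functional name: in electronic energy in the gas phase, the change from B3LYP-D3(BJ)/def2-SVP to PBE0-D3(BJ)/def2-SVP//B3LYP-D3(BJ)/def2-SVP lowers the barrier, counted from the separated molecules, by 1.3 kcal/mol. Then I change both names: in electronic energy in the gas phase, the change from B3LYP-D3(BJ)/def2-SVP to M06-2X/6-31G(d)//B3LYP-D3(BJ)/def2-SVP moves the barrier, counted from the separated molecules, by 0.1 kcal/mol: the two values count as about the same. Two levels remain. For the first of them, in electronic energy in the gas phase, the change from B3LYP-D3(BJ)/def2-SVP to ωB97M-V/def2-TZVP//B3LYP-D3(BJ)/def2-SVP raises the barrier, counted from the separated molecules, by 1.5 kcal/mol. For the other, in electronic energy in the gas phase, the change from B3LYP-D3(BJ)/def2-SVP to ωB97X-D/6-311+G(d,p)//B3LYP-D3(BJ)/def2-SVP raises the barrier, counted from the separated molecules, by 2.2 kcal/mol.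

Now the barriers themselves, in the same order. My starting point is a 2.9 kcal/mol barrier at B3LYP-D3(BJ)/def2-SVP in the gas phase, in electronic energy, above the separated molecules. The first single point gives a 1.6 kcal/mol barrier at B3LYP-D3(BJ)/6-31G(d)//B3LYP-D3(BJ)/def2-SVP in the gas phase, in electronic energy, above the separated molecules. From the other zero, the same calculation gives a 6.9 kcal/mol barrier at B3LYP-D3(BJ)/6-31G(d)//B3LYP-D3(BJ)/def2-SVP in the gas phase, in electronic energy, above the complex of the two partners. Keep basis-set superposition in mind: with a double-zeta basis, partners that sit close use each other's basis functions, so the complex and the saddle point both come out a few kcal/mol too low relative to the separated molecules.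

I move on to the next level on my way through. Here the calculation has a 1.6 kcal/mol barrier at PBE0-D3(BJ)/def2-SVP//B3LYP-D3(BJ)/def2-SVP in the gas phase, in electronic energy, above the separated molecules. Beside it stands a 6.3 kcal/mol barrier at PBE0-D3(BJ)/def2-SVP//B3LYP-D3(BJ)/def2-SVP in the gas phase, in electronic energy, above the complex of the two partners. With both names changed, I note a 2.8 kcal/mol barrier at M06-2X/6-31G(d)//B3LYP-D3(BJ)/def2-SVP in the gas phase, in electronic energy, above the separated molecules. The two remaining levels come next, starting with a 4.4 kcal/mol barrier at ωB97M-V/def2-TZVP//B3LYP-D3(BJ)/def2-SVP in the gas phase, in electronic energy, above the separated molecules. The barriers end with a 5.1 kcal/mol barrier at ωB97X-D/6-311+G(d,p)//B3LYP-D3(BJ)/def2-SVP in the gas phase, in electronic energy, above the separated molecules.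

One question is left: how much energy lies between the two sides of the step? I keep the same order. I begin with a -77.0 kcal/mol reaction energy at B3LYP-D3(BJ)/def2-SVP in the gas phase, in electronic energy, between the separate, relaxed molecules of the two sides, and then comes a -79.9 kcal/mol reaction energy at B3LYP-D3(BJ)/6-31G(d)//B3LYP-D3(BJ)/def2-SVP in the gas phase, in electronic energy, between the separate, relaxed molecules of the two sides. Next stand a -87.3 kcal/mol reaction energy at PBE0-D3(BJ)/def2-SVP//B3LYP-D3(BJ)/def2-SVP in the gas phase, in electronic energy, between the separate, relaxed molecules of the two sides and a -84.5 kcal/mol reaction energy at M06-2X/6-31G(d)//B3LYP-D3(BJ)/def2-SVP in the gas phase, in electronic energy, between the separate, relaxed molecules of the two sides. The series ends with a -82.5 kcal/mol reaction energy at ωB97M-V/def2-TZVP//B3LYP-D3(BJ)/def2-SVP in the gas phase, in electronic energy, between the separate, relaxed molecules of the two sides and a -82.7 kcal/mol reaction energy at ωB97X-D/6-311+G(d,p)//B3LYP-D3(BJ)/def2-SVP in the gas phase, in electronic energy, between the separate, relaxed molecules of the two sides.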